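`[Pd+:1]<-1<-2(<-[P:4](CC[P:6]1(c1ccccc1)c1ccccc1)(c1ccccc1)c1ccccc1)(<-[CH:2](=[CH2:5]2)C#N)[c:3]1cc(SCc2cc(=O)[nH][nH]2)cc(Cl)c1`

The organic partner is an aryl ring carrying a chlorine and a thioether, whose methylene leads to a pyrazolone ring; it sits on cationic palladium through C3, beside acrylonitrile, held side-on through its alkene C2-C5, with the nitrile on C2. Here is the step: `[Pd+:1]<-1<-2(<-[P:4](CC[P:6]1(c1ccccc1)c1ccccc1)(c1ccccc1)c1ccccc1)(<-[CH:2](=[CH2:5]2)C#N)[c:3]1cc(SCc2cc(=O)[nH][nH]2)cc(Cl)c1>>[Pd+:1]<-1<-23(<-[P:4](c4ccccc4)(c4ccccc4)CC[P:6]1(c1ccccc1)c1ccccc1)<-[cH]1c(SCc4[nH][nH]c(=O)c4)cc(Cl)c[c:3]21[CH2:5][C@@H:2]3C#N`. The step is the shift of an aryl carbon from cationic palladium to a bound alkene. As drawn, C3-C5 forms, Pd1-C5 breaks, Pd1-C3 loosens, Pd1-C2 turns from a dative into a single bond and C2-C5 drops from a double to a single bond. A neural network potential named OrbMol v2 supplied the energies and structures. At the start Pd1 bears bis(diphenylphosphino)ethane. This is a single step of the cycle, from a complex taken as already formed. At the end the ring that moved is held side-on by Pd1, through C3 and a neighbouring carbon, drawn as two arrows. On Pd1, C3 lies opposite P6 at the start and C2 opposite P4 at the end, and no rearranged form was calculated. At the start the alkene already lies in the plane of the other ligands, and the cost of turning it from an upright form is not counted.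

The forecaster had the drawing, the kind of step, the method and a note on the starting form, and no number. The forecaster started with the chelating diphosphine, whose fixed, fairly narrow bite left room for the aryl group to swing toward the alkene, though the ring still had to rotate out of its resting position. The positive charge, it reasoned, made the metal electrophilic and polarised the alkene strongly, while the nitrile drew electrons away and steered the metal onto C2, leaving the aryl group the open terminus C5. An aryl group seemed a ready migrant, its pi system keeping contact with the metal during the shift, so the forecaster settled on a middling barrier, trimmed a little by the meta chlorine and thioether, with the remote side chain counting for little unless it folded back. At the saddle point it pictured a ring-like arrangement of Pd1, C3, C5 and C2, with Pd1-C3 only gently stretched, as C3 was still attached to the metal. For the overall energy it weighed a pi bond and a metal-aryl bond against a carbon-carbon sigma bond and a metal-alkyl bond, counted a gain from the arene filling the vacant site, and took a little off for the weak donor carbon bearing the nitrile.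

Geometry first. C3-C5 passes from 2.68 Å through 2.00 Å in the transition state to 1.52 Å. On C3-C5 in the transition structure the forecaster offered 2.02 Å, which is 0.02 Å too long. At the start Pd1-C3 is 2.08 Å, at the saddle point 2.15 Å. On Pd1-C3 in the transition structure the forecaster offered 2.13 Å, which is 0.02 Å too short. At the start Pd1-C5 is 2.35 Å, at the saddle point 2.32 Å, at the end 2.76 Å. At the saddle point Pd1-C2 is 2.12 Å, at the end 2.08 Å. C2-C5 is 1.43 Å in the transition state, against 1.36 Å at the start and 1.54 Å at the end. Pd1-P6 runs from 2.37 Å at the start to 2.29 Å at the transition state and to 2.25 Å at the end. Pd1-P4 goes from 2.27 Å through 2.31 Å at the saddle point to 2.38 Å. At the start the angle P6-Pd1-P4 is 84°, at the transition state 84°, at the end 85°.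

Now the energies. OrbMol v2 imitates ωB97M-V/def2-TZVPD, and a small network trained at that level on like steps corrected the electronic energies. The whole is a cation with one charge, computed without a counterion. Barriers are counted from the starting minimum, as gas-phase electronic energy. The path passes through a saddle point 11.6 kcal/mol above the start. A single starting conformer underlies the barrier. The guess for the barrier, 16.0 kcal/mol, turned out 4.4 kcal/mol too high. Counted from the start, the final form is 19.5 kcal/mol lower. The final form faces a barrier of 31.1 kcal/mol for the way back. For the end minus the start the guess came to -13.0 kcal/mol, 6.5 kcal/mol too high.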